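`CCOc1ccccc1[C:1]1=[CH:7][C:8](=[O:6])[C:10](=[O:2])[O:3]1`

Two bonds have to break here, O3-C10 and C10-C8, and no new bond forms between atoms that start apart: `CCOc1ccccc1[C:1]1=[CH:7][C:8](=[O:6])[C:10](=[O:2])[O:3]1>>CCOc1ccccc1[C:1]([CH:7]=[C:8]=[O:6])=[O:3].[C-:10]#[O+:2]`. Both breaking bonds end at C10, so that carbon leaves the ring with O2 still attached to it.

As a synthetic chemist, I read the left side of the drawing like this. It is a five-membered ring built from C1, C7, C8, C10 and O3, with O3 as the one ring oxygen. C1 carries the aryl group, a benzene ring with an ethoxy group ortho to the point of attachment. C1 is also joined by a double bond to C7, the one ring carbon with a hydrogen on it. C8 and C10 are neighbouring carbonyl carbons, C8 holding O6 and C10 holding O2. C10 is bonded to the ring oxygen as well, so the ring contains an ester link with a ketone right beside it.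

Cut O3-C10 and C10-C8 and the ring is gone. C10 and O2 come away as carbon monoxide, and the open chain that stays runs from the aryl group through C1 and C7 to C8. The bookkeeping along that chain is plain. O3 is now held by C1 alone, so O3-C1 rises to a double bond and C1 becomes a ketone carbon bearing the aryl group. C7-C1 drops to a single bond. C8-C7 rises to a double bond, and C8 keeps O6 as a double-bonded oxygen, which gives the chain the end of a ketene. C10-O2 rises to a triple bond in the carbon monoxide. No bond of the aryl ring or the ethoxy group changes in this step. One molecule goes in and two come out. The question is how high the saddle point stands between this ring and its two fragments.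

No structure was relaxed in a solvent: each number there rests on single points at the gas-phase geometries and is set against the gas phase; energies are electronic, at B3LYP-D3(BJ)/def2-SVP, the barrier counted from the minimum at the reactant end of the path; 0.5 kcal/mol or less counts as about the same. For this fragmentation the calculation gives a barrier of 30.9 kcal/mol in the gas phase. The conductor-like model raises the barrier by 3.8 kcal/mol in acetonitrile and raises it by 2.0 kcal/mol in toluene. SMD raises the barrier by 4.9 kcal/mol in acetonitrile and raises it by 3.2 kcal/mol in toluene. For toluene SMD leaves the barrier 1.2 kcal/mol above the conductor-like model's, the larger of the two gaps between the models. The charges are IAO charges. As drawn, the labelled atoms are the ring atoms C1, C7, C8, C10 and O3 and the carbonyl oxygens O2 and O6: O3-C10 and C10-C8 break, O3-C1 and C8-C7 rise to double bonds, C10-O2 rises to a triple bond and C7-C1 drops to a single bond. The labelled atoms bear about as much charge, whatever its sign, at the transition state as at the reactant end of the path. Of every 100 steps computed alike whose labelled atoms bear about as much charge, signs aside, at the transition state, acetonitrile in the conductor-like model lowers the barrier in 46, leaves it about the same in 36 and raises it in 18: this step is one of the 18 with the higher barrier; in SMD acetonitrile raises this step's barrier.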